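Look at the drawn reactant and you see a five-membered ring that holds a sulfur atom: `O=[S:1]1(=O)[CH2:9][CH:2]=[C:5](c2ncco2)[CH2:8]1`. What sits on the reacting atoms? S1 carries two oxygens, each drawn with a double bond, and its two ring neighbours are C8 and C9. Those two carbons are methylene groups, each with two hydrogens. C2 carries one hydrogen. C5 carries no hydrogen; its substituent is an oxazole ring, joined through the ring carbon that stands between the nitrogen and the oxygen. The ring's carbon-carbon double bond lies between C2 and C5. Here is the reaction as drawn: `O=[S:1]1(=O)[CH2:9][CH:2]=[C:5](c2ncco2)[CH2:8]1>>O=[S:1]=O.c1coc([C:5]([CH:2]=[CH2:9])=[CH2:8])n1`. As drawn, from left to right, this step is a cheletropic loss of sulfur dioxide from a 3-sulfolene to a diene.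

What has to change? Begin at the sulfur. C9-S1 breaks, and C8-S1 breaks in the same step. Those are the two bonds that hold S1 in the ring, so the five-membered ring opens and S1 departs with its two oxygens as sulfur dioxide, `O=S=O`. Now turn to the four carbons that remain. C9-C2 rises to a double bond. C5-C8 rises to a double bond. C2-C5 drops to a single bond. Does a bond form between two atoms that were unbonded in the reactant? No: as drawn, every new feature of the organic product arises among carbons that were already neighbours, and no new ring closes. The oxazole ring takes part in none of these changes.

What is new in `[CH2:9]=[CH:2][C:5](=[CH2:8])c1ncco1`? It is an open chain of four carbons with two carbon-carbon double bonds, joined by C2-C5. C8 and C9 are now methylene ends, C2 keeps its hydrogen, and C5 keeps its oxazole ring.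

Geometries from B3LYP-D3(BJ)/def2-SVP; on them electronic energies in the gas phase, barriers from the reactant at its lowest located minimum.

-0.1 kcal/mol: by so much this step's barrier moves from B3LYP/def2-SVP, 19.6 kcal/mol, to B3LYP-D3(BJ)/def2-SVP, 19.5 kcal/mol.

The class's own record, 477 steps computed alike: a median move of 0.0 kcal/mol, eight of ten from -1.0 kcal/mol to +1.1 kcal/mol: this step lies inside that span.

Between B3LYP/def2-SVP and B3LYP-D3(BJ)/def2-SVP the class's median move is small, 0.0 kcal/mol: on a next step of this class computed alike it is the allowance that counts: 1.1 kcal/mol around the barrier at B3LYP/def2-SVP with the median added, as in eight of ten or more of these steps.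

On this step itself 19.6 kcal/mol with the median added gives 19.6 kcal/mol, 0.1 kcal/mol from the 19.5 kcal/mol at B3LYP-D3(BJ)/def2-SVP: within that allowance. With the geometries unchanged, a better level, ωB97M-V/def2-TZVP, gives this step a barrier of 34.3 kcal/mol.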